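Which bonds are made and broken in `C[C:9]1=[C:3](c2cccc([N+](=O)[O-])c2)[CH2:8][CH:6]=[CH:10][CH2:11]1>>C[c:9]1[c:3](-c2cccc([N+](=O)[O-])c2)[cH:8][cH:6][cH:10][cH:11]1.[H][H]`, and what becomes of its barrier between two kinds of calculation?

One bond has to be made, H8-H11, and two have to be broken, H8-C8 and C11-H11. The step drawn here, read from left to right, is a loss of dihydrogen from a cyclohexa-1,4-diene to an arene.

The reactant is a six-membered carbon ring with two double bonds drawn in it, C3-C9 and C10-C6. Two methylene carbons keep those double bonds apart: C8 lies between C3 and C6, and C11 lies between C9 and C10. Each methylene carbon bears two hydrogens, and one from each pair is a reacting hydrogen: H8 is on C8 and H11 is on C11. C3, the neighbour of C8, carries a phenyl ring with a nitro group meta to its bond to C3. C9, the neighbour of C11, carries a methyl group. C6 and C10 each carry one hydrogen.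

The new ring is a benzene ring. C8-C3, C8-C6, C9-C11 and C11-C10, drawn single in the reactant, gain double-bond character, C3-C9 and C10-C6 become bonds of that benzene ring, and C8 and C11 now bear one hydrogen each.

Gas phase, electronic energies, barriers from the reactant at its lowest located minimum; the geometries come from B3LYP-D3(BJ)/def2-SVP. At B3LYP-D3(BJ)/def2-SVP this step's barrier is 45.3 kcal/mol, at B3LYP-D3(BJ)/def2-TZVP 45.7 kcal/mol: a move by +0.4 kcal/mol. Its class, 100 steps computed alike, has a median of +0.4 kcal/mol for that change, with eight of ten from +0.2 kcal/mol to +0.6 kcal/mol: this step lies inside that span. What carries over to a next step computed alike is the barrier at B3LYP-D3(BJ)/def2-SVP plus the class's median, with an allowance of 0.2 kcal/mol, as an estimate of the barrier at B3LYP-D3(BJ)/def2-TZVP: of the steps counted, eight of ten or more bear that out. Left as it stands, this step's 45.3 kcal/mol at B3LYP-D3(BJ)/def2-SVP lies 0.4 kcal/mol from its barrier at B3LYP-D3(BJ)/def2-TZVP; the class's median added gives a sum of 45.7 kcal/mol, 0.0 kcal/mol away: within the allowance. This step belongs to the 100 steps counted.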